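What bonds have to be made and broken in this step, `Fc1c(F)c(F)c([C:2](=[O:3])[N-:8][N+:5]#[C:9]c2ccccc2)c(F)c1F>>Fc1c(F)c(F)c(-[c:2]2[o:3][c:9](-c3ccccc3)[n:5][n:8]2)c(F)c1F`, and between which labelled atoms?

As drawn, from left to right, this step is a ring closure of an N-acyl nitrile imine to a 1,3,4-oxadiazole.

One bond has to be made, C9-O3, and none has to be broken outright. Take the reactant as an open chain: C2 is joined to O3 by a double bond and to N8 by a single bond, N8 is joined to N5, and N5 is joined to C9 by a triple bond. The two ends of that chain, O3 and C9, are the atoms that meet. N8 bears a formal negative charge and N5 a formal positive charge, and these two cancel over the whole molecule. C2 carries a pentafluorophenyl ring, with fluorine on all five free ring carbons, and C9 carries an unsubstituted phenyl ring. The new C9-O3 bond closes a five-membered ring of O3, C2, N8, N5 and C9, and the product has no formal charges. Written with alternating single and double bonds in that ring, C2-O3 drops to a single bond, N8-C2 rises to a double bond, and C9-N5 goes from a triple bond to a double bond.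

Every structure stays as optimised in the gas phase; a solvent model changes the energy alone; as its zero a barrier has the reactant at its lowest located minimum; every barrier here is an electronic energy at B3LYP-D3(BJ)/def2-SVP. From the gas phase to a conductor-like polarizable continuum model of toluene this step's barrier goes from 7.1 kcal/mol to 8.0 kcal/mol: a change of +0.9 kcal/mol. Across the 134 steps counted in this class, eight of ten shifts lie from +0.3 kcal/mol to +1.0 kcal/mol, around a median of +0.8 kcal/mol; this step is one of the counted; it lies within that span. Should a further step of the class come up, its barrier in the gas phase plus 0.8 kcal/mol stands for the one in the conductor-like model of toluene; the margin that goes with the estimate is 0.5 kcal/mol, the farthest that the span runs from its median; the margin is as wide as the shift scatters in the class and says nothing of a model's accuracy; at 0.5 kcal/mol the margin is over half of the median's 0.8 kcal/mol: the rule says which way the barrier shifts rather than how far. Carried out on this step, the rule gives 7.1 kcal/mol plus 0.8 kcal/mol, that is 7.9 kcal/mol, beside 8.0 kcal/mol computed in the conductor-like model of toluene; the gap, 0.1 kcal/mol, lies inside the margin; the barrier in the gas phase, left as it is, lies 0.9 kcal/mol from the value computed in the conductor-like model of toluene.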